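What happens to the bridged lactone in this reaction, and how high is its barrier?

Read the groups off the drawing, `COC(=O)[C@@:2]12[CH:3]=[CH:7][C@@H:6]([C:11](=O)[O:8]1)[C:4](C(C)=O)=[CH:5]2>>COC(=O)[c:2]1[cH:3][cH:7][cH:6][c:4](C(C)=O)[cH:5]1.O=[C:11]=[O:8]`: C2 carries a methyl ester group, C6 carries one hydrogen, and the acetyl group stands on C4, the neighbour of C6.

As drawn, from left to right, this step is a retro-Diels-Alder loss of carbon dioxide from the bicyclic adduct of a 2-pyrone and an alkyne.

Look at the reactant's skeleton patiently. C2 and C6 are the two bridgehead atoms, and three bridges of two atoms each join them. One bridge is C3 and C7, joined by a double bond. Another is C5 and C4, also joined by a double bond. The third is the lactone bridge, where O8 sits on C2, C11 sits on C6, and C11 also carries the carbonyl oxygen. The atoms C2, C3, C7, C6, C4 and C5 make up a six-membered carbon ring.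

Two bonds break: C6-C11 and C2-O8. The lactone bridge leaves as carbon dioxide, `O=[C:11]=[O:8]`, and O8-C11 rises to a double bond. The six-membered ring becomes the benzene ring of `COC(=O)[c:2]1[cH:3][cH:7][cH:6][c:4](C(C)=O)[cH:5]1`. C6-C7, C6-C4, C3-C2 and C2-C5 gain double-bond character, while C7-C3 and C4-C5, drawn double in the reactant, become bonds of the benzene ring. C2 now bears the ester group as its one substituent and C6 its hydrogen, with C5 standing between the ester-bearing C2 and the acetyl-bearing C4.

Electronic energies in the gas phase, barriers from the reactant at its lowest located minimum; both levels on geometries from B3LYP-D3(BJ)/def2-SVP.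

Between B3LYP/def2-SVP and B3LYP-D3(BJ)/def2-SVP this step's barrier moves by -0.4 kcal/mol: from 13.7 kcal/mol to 13.3 kcal/mol.

The class's own record, 357 steps computed alike: a median move of -0.4 kcal/mol, eight of ten from -0.7 kcal/mol to -0.1 kcal/mol: this step lies inside that span.

An estimate for a next step of the class computed alike: its barrier at B3LYP/def2-SVP and the class's median on top, 0.3 kcal/mol either way, for the barrier at B3LYP-D3(BJ)/def2-SVP; eight of ten or more of the counted steps bear that out.

Left as it stands, this step's 13.7 kcal/mol at B3LYP/def2-SVP lies 0.4 kcal/mol from its barrier at B3LYP-D3(BJ)/def2-SVP; adding the median gives 13.3 kcal/mol and leaves 0.0 kcal/mol: within the allowance.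

This step is itself among the 357 steps counted.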